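`C[C:11]#[N:10].C#[C:2][OH:12]>>C#[C:2]/[N:10]=[C:11](/C)[OH:12]` is the first reaction and `C[O:6][C:1](C)(C)[CH2:9][O:7]N>>C[O:6][CH2:9][C:1](C)(C)[O:7]N` is the second reaction. Note to self: read the drawings atom by atom and keep the labels straight. Each label belongs to one reaction alone.

The first reaction takes in two molecules. One is acetonitrile, `C[C:11]#[N:10]`: a methyl group on the nitrile carbon C11, which is triply bonded to the nitrogen N10. N10 has nothing else on it. The other is ethynol, `C#[C:2][OH:12]`: a terminal alkyne in which the carbon C2 bears the hydroxyl group, with O12 as the oxygen of that group. The other alkyne carbon carries a hydrogen, has no label and takes no part.

Reading across the arrow: N10-C2 forms, and the nitrogen is now attached to the alkyne carbon. C11-O12 forms, and the hydroxyl oxygen is now on the former nitrile carbon. O12-C2 breaks, and the hydroxyl group is off the alkyne. Two bonds form and one breaks. O12 keeps its hydrogen all the way, and the hydroxyl group travels whole from C2 to C11. C11-N10 is drawn as a triple bond in acetonitrile and as a double bond in the product.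

The product `C#[C:2]/[N:10]=[C:11](/C)[OH:12]` is one molecule, an imidic acid. C11 bears the methyl group, the hydroxyl group and the double bond to N10, and N10 bears the ethynyl group through C2. The carbon-carbon triple bond of the alkyne is there at the start and at the end. What the end has and the start lacked is a carbon-nitrogen double bond with an oxygen on its carbon. The nitrile and the oxygen on the alkyne are gone. Seen from the ynol, the nitrile has put its two atoms in between C2 and O12. The reacting atoms C2, N10, C11 and O12 form a ring of four atoms at the transition state.

The level is ωB97M-V/def2-TZVP on geometries from B3LYP-D3(BJ)/def2-SVP in the gas phase throughout; the first reaction's barriers are counted from the separated molecules, the second's from the minimum at the reactant end of the path. Temperature 298.15 K; zero-point and thermal terms from a frequency calculation at B3LYP-D3(BJ)/def2-SVP. The barrier of the first reaction, kind by kind, in kcal/mol: 67.1 (electronic energy), 67.6 (with zero-point energy), 66.4 (enthalpy), 78.1 (free energy, harmonic, 1 atm), 76.2 (free energy, low modes after Grimme, 1 M).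

The second reaction takes in one molecule, `C[O:6][C:1](C)(C)[CH2:9][O:7]N`. Start at C1: it holds two methyl groups, the methoxy oxygen O6 and the methylene carbon C9. C9 carries two hydrogens and the oxygen O7, and O7 carries an amino group. That oxygen with its amino group is an aminooxy group.

Across the arrow the two oxygen groups trade places. C1-O6 breaks and C9-O6 forms: the methoxy group moves from C1 to the methylene carbon. C9-O7 breaks and C1-O7 forms: the aminooxy group moves the opposite way, from C9 to C1. Two bonds form and two break. The carbon-carbon link between C1 and C9 is drawn on both sides of the arrow. Likewise the two methyl groups on C1, the methyl on O6, the amino group on O7 and both hydrogens on C9.

The product `C[O:6][CH2:9][C:1](C)(C)[O:7]N` has the same atoms and the same kinds of bond, with two carbon-oxygen single bonds swapped for two others. What is new is the placement: a methoxymethyl end, and the aminooxy group on the carbon with the two methyls. The reacting atoms C1, O6, C9 and O7 form a ring of four atoms at the transition state.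

For the second reaction, in kcal/mol: 80.2 in electronic energy, 76.5 with zero-point energy, 76.9 as an enthalpy, 76.4 as a free energy (harmonic, 1 atm), 76.1 as a free energy (low modes after Grimme, 1 M). Moving the standard state from 1 atm to 1 M lowers the free-energy barrier by 1.9 kcal/mol at 298.15 K (RT ln 24.46) where two molecules become one saddle point, as in the first reaction, and leaves it as it is where one species goes in, as in the second reaction. What is left of the last step once the standard state is set aside, 0.0 in the first reaction and -0.3 kcal/mol in the second, is the low modes' treatment after Grimme.

Now the two side by side, from the drawings. They are alike in four things. Each has a ring of four reacting atoms at its transition state. Each moves an oxygen group from one carbon to another, with the oxygen keeping what hangs on it. Each ends as one molecule, and in each the hydrogens stay on the atoms that held them.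

They are different in several ways. The first reaction works on triply bonded carbons, a nitrile and an alkyne, and a nitrogen is one of its four reacting atoms. The second reaction works on two saturated carbons, its reacting atoms are two carbons and two oxygens, and its nitrogen stands outside the ring of four. The first reaction links two molecules. The second reshuffles groups on a carbon-carbon link already in place. The first moves one oxygen group, the second moves two in opposite directions. The first changes the kinds of bond present, a nitrile in and a carbon-nitrogen double bond out. The second keeps its kinds of bond and changes only where they sit.

Counting what the drawings put on the left, two molecules go into the first reaction, one into the second reaction; in neither is a hydrogen among the atoms whose bonds form or break. With the nitrile insertion set beside the swap of the two oxygen groups, the calculation finds that in electronic energy the second reaction's barrier is the higher by 13.1 kcal/mol; in free energy (low modes after Grimme, 1 M) the two lie within 1.0 kcal/mol of each other: the gap has closed to within that mark. Two molecules close a ring of four atoms in the first reaction, and one molecule rearranges through a ring of four atoms in the second reaction. Step by step, the first reaction's barrier less the second's changes by +4.2 with zero-point energy, by -1.6 on the way to enthalpy, by +12.2 on the way to free energy and by -1.6 kcal/mol in the last step: together +13.2 kcal/mol, from -13.1 kcal/mol in electronic energy to +0.1 kcal/mol in free energy (low modes after Grimme, 1 M). The largest of the four parts is that of the step to free energy; the parts of the step to free energy and of the step to enthalpy have opposite signs. For acetonitrile plus ethynol beside the lone ether, going from enthalpy to free energy (harmonic, 1 atm) moves the first reaction's barrier by +11.7 and the second reaction's by -0.5 kcal/mol: the first reaction's step is the higher by 12.2 kcal/mol.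

Acetonitrile and ethynol are one structure at their saddle point, joined where N10-C2 and C11-O12 form. Of the first reaction's step of +11.7 kcal/mol from enthalpy to free energy (harmonic, 1 atm), translation gives +10.5, rotation +3.5, the vibrations -2.3 kcal/mol. The ether is one molecule at the start and still one structure at its saddle point. The second reaction: translation 0.0, rotation 0.0, vibrations -0.5 kcal/mol: together the step of -0.5 kcal/mol from enthalpy to free energy (harmonic, 1 atm). Setting the joined pair beside the single ether, of the two steps from enthalpy to free energy, the motion of whole molecules (translation and rotation) gives +14.0 in the first reaction and 0.0 kcal/mol in the second reaction: in the first reaction the vibrations give back a part of what the lost motion costs. In my pair, acetonitrile plus ethynol beside the ether, as in 100 of 100 pairs of this kind, the reaction from two molecules has the higher step from enthalpy to free energy. Two molecules that move and turn freely become one structure at the saddle point; motions of whole molecules become vibrations, entropy is lost, and at 298.15 K that loss raises the free-energy barrier. Looking at each reaction on its own, the largest single step in size is the step from enthalpy to free energy (harmonic, 1 atm) in the first reaction, +11.7 kcal/mol, and the step from electronic energy to electronic energy with zero-point energy in the second, -3.7 kcal/mol.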